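How high is the barrier for this step, and what exactly does that one number mean?

Let us look at the drawing before any energy comes in: `C[C@@:1]1(c2cc(F)cc(F)c2)[CH2:6][C:7](=O)[O:9]1>>C[C:1](c1cc(F)cc(F)c1)=[CH2:6].O=[C:7]=[O:9]`. The reactant holds a four-membered ring. C1 bears a methyl group and a difluorophenyl ring, and its neighbours in the ring are C6, a methylene, and O9. C7 carries the carbonyl oxygen and closes the ring through O9. Reading across the arrow, C6-C7 and C1-O9 break. C6-C1 rises to a double bond, and O9-C7 rises to a double bond.

As drawn, from left to right, this step is a loss of carbon dioxide from a beta-lactone ([2+2] cycloreversion to an alkene).

Let me tell you what a forecaster made of these structures alone. From the drawing one would expect the carbon-oxygen bond to stretch ahead of the carbon-carbon bond. The forecaster reasoned that C1 would take on partial positive charge. The methyl group and the aryl ring should stabilise that charge. The two fluorine atoms should blunt the help from the ring. The forecaster reasoned that two bonds would still have to break with limited charge stabilisation. For the overall energy, the forecaster reasoned that opening the four-membered ring would release energy. Forming carbon dioxide and a conjugated alkene should add to that release and outweigh the two lost bonds.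

One saddle point can carry several correct barrier numbers, so your question needs a convention. Here it is: barriers are counted from the reactant at its lowest located minimum; unless something else is named they are given in electronic energy, in the gas phase, at ωB97M-V/def2-TZVP//B3LYP-D3(BJ)/def2-SVP.

For this saddle point, the calculation gives a 39.3 kcal/mol barrier in electronic energy above the reactant at its lowest located minimum at ωB97M-V/def2-TZVP//B3LYP-D3(BJ)/def2-SVP in the gas phase. The blind forecast of 35.0 kcal/mol for the barrier in electronic energy above the reactant at its lowest located minimum at ωB97M-V/def2-TZVP//B3LYP-D3(BJ)/def2-SVP in the gas phase came out 4.3 kcal/mol too low.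

Now ask where the count begins. The path has a minimum of its own at its reactant end. Taken from that point, the step shows a 39.3 kcal/mol barrier in electronic energy above the minimum at the reactant end of the path at ωB97M-V/def2-TZVP//B3LYP-D3(BJ)/def2-SVP in the gas phase.

Next, keep the structures and change the method. With the saddle point and the minima on both sides kept as optimised at B3LYP-D3(BJ)/def2-SVP, the barrier in electronic energy above the reactant at its lowest located minimum in the gas phase comes to 32.5 kcal/mol at B3LYP-D3(BJ)/def2-SVP, 39.4 kcal/mol at M06-2X/def2-TZVP, 35.0 kcal/mol at PBE0-D3(BJ)/def2-TZVP, 37.6 kcal/mol at ωB97X-D/6-311+G(d,p) and 39.3 kcal/mol at ωB97M-V/def2-TZVP. Each method can also be read as a shift. Set against B3LYP-D3(BJ)/def2-SVP, M06-2X/def2-TZVP//B3LYP-D3(BJ)/def2-SVP raises the barrier, counted from the reactant at its lowest located minimum, by 6.9 kcal/mol, both in electronic energy in the gas phase. Then, set against B3LYP-D3(BJ)/def2-SVP, PBE0-D3(BJ)/def2-TZVP//B3LYP-D3(BJ)/def2-SVP raises the barrier, counted from the reactant at its lowest located minimum, by 2.5 kcal/mol, both in electronic energy in the gas phase. For the third method, set against B3LYP-D3(BJ)/def2-SVP, ωB97X-D/6-311+G(d,p)//B3LYP-D3(BJ)/def2-SVP raises the barrier, counted from the reactant at its lowest located minimum, by 5.1 kcal/mol, both in electronic energy in the gas phase.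

The surroundings come last. Going from the gas phase to a conductor-like polarizable continuum model of acetonitrile at B3LYP-D3(BJ)/def2-SVP, in electronic energy, lowers the barrier, counted from the reactant at its lowest located minimum, by 5.8 kcal/mol. Beside it, going from the gas phase to the SMD (solvation model based on density) continuum model of acetonitrile at B3LYP-D3(BJ)/def2-SVP, in electronic energy, lowers the barrier, counted from the reactant at its lowest located minimum, by 5.5 kcal/mol. A second solvent gives two further shifts. Going from the gas phase to a conductor-like polarizable continuum model of toluene at B3LYP-D3(BJ)/def2-SVP, in electronic energy, lowers the barrier, counted from the reactant at its lowest located minimum, by 3.0 kcal/mol, and going from the gas phase to the SMD (solvation model based on density) continuum model of toluene at B3LYP-D3(BJ)/def2-SVP, in electronic energy, lowers the barrier, counted from the reactant at its lowest located minimum, by 2.6 kcal/mol.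

Where does the step lead? The calculation arrives at a reaction energy in electronic energy between the minima at the two ends of the path at ωB97M-V/def2-TZVP//B3LYP-D3(BJ)/def2-SVP in the gas phase that comes to -11.0 kcal/mol. Beside it stands a reaction energy in electronic energy between the minima at the two ends of the path at B3LYP-D3(BJ)/def2-SVP in the gas phase that comes to -14.1 kcal/mol. The final figure is a reaction energy in electronic energy between the separate, relaxed molecules of the two sides at ωB97M-V/def2-TZVP//B3LYP-D3(BJ)/def2-SVP in the gas phase that comes to -7.6 kcal/mol. The blind forecast of -15.0 kcal/mol for the reaction energy in electronic energy between the separate, relaxed molecules of the two sides at ωB97M-V/def2-TZVP//B3LYP-D3(BJ)/def2-SVP in the gas phase came out 7.4 kcal/mol too low.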